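`CO[c:7]1o[cH:2][cH:1][cH:4]1.Fc1cc(F)cc([CH:9]=[O:8])c1`

Read off the drawing, one thing varies: the group on C7 of the furan. The methoxy furan is `COc1ccco1`, the methylthio furan is `CSc1ccco1`, and both meet the aldehyde `[O:8]=[CH:9]c1cc(F)cc(F)c1`, whose carbonyl carbon C9 bears a difluorophenyl ring. With labels, the methoxy member is drawn as `CO[c:7]1o[cH:2][cH:1][cH:4]1.Fc1cc(F)cc([CH:9]=[O:8])c1>>CO[C@:7]12O[C@H:2]([CH:1]=[CH:4]1)[C@H:9](c1cc(F)cc(F)c1)[O:8]2`. The ring oxygen of the furan stands between C7 and C2, and C2 bears a hydrogen. Two bonds form, C2-C9 and C7-O8, so the varied group stands on an atom that gains a bond.

What should the change do to the barrier? The forecaster reasoned that the oxygen lone pair would overlap with the carbon framework better than the diffuse sulfur lone pair. It reasoned that the methoxy group would raise the occupied frontier orbital of the furan further and would place added electron density on C2. The forecaster judged that this push at C2 would mostly set the barrier. It expected the polarizability of sulfur to narrow the gap and to leave the order in place. The forecaster expected the methoxy member to have the lower barrier, and it guessed a figure for the gap.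

Unless something else is named, barriers are counted from the separated molecules and given in electronic energy, in the gas phase, at ωB97M-V/def2-TZVP//B3LYP-D3(BJ)/def2-SVP. The blind forecast that the methoxy member would have the lower barrier holds: the barrier in electronic energy above the separated molecules at ωB97M-V/def2-TZVP//B3LYP-D3(BJ)/def2-SVP in the gas phase for the methoxy member, 13.1 kcal/mol, is lower than that for the methylthio member, 19.2 kcal/mol. As to the margin, the blind forecast of 1.5 kcal/mol for the gap by which the methoxy member would lie below the other, both barriers taken in electronic energy above the separated molecules at ωB97M-V/def2-TZVP//B3LYP-D3(BJ)/def2-SVP in the gas phase, came out 4.6 kcal/mol too small. In the calculation, the barrier in electronic energy above the separated molecules at ωB97M-V/def2-TZVP//B3LYP-D3(BJ)/def2-SVP in the gas phase of the methylthio member lies 6.1 kcal/mol above that of the methoxy member.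

How far have the forming bonds come at each transition state? Charges are IAO charges and bond orders are Wiberg bond orders in the IAO basis, at B3LYP-D3(BJ)/def2-SVP. For the two members, the mean share of their change in bond order that the two forming bonds have made at the transition state of the methylthio member, 56%, is larger than that at the transition state of the methoxy member, 50%. The group stands on C7, and the bond that closes there is C7-O8. C2-C9 is further along than C7-O8 at the transition state of the methoxy member, and at the transition state of the methylthio member, C7-O8 is less advanced than C2-C9.

How evenly do the two bonds move? The two transition states show a synchronicity of 0.64 at the transition state of the methoxy member and a synchronicity of 0.69 at the transition state of the methylthio member. The transition state is central in both members.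

Where does charge differ between the members? At the atom that bears the group, the charge on C7 at the transition state of the methoxy member, 0.49 e, is more positive than that at the transition state of the methylthio member, 0.18 e. The oxygen that closes onto it, O8, shows a charge of -0.55 e on O8 at the transition state of the methoxy member and a charge of -0.53 e on O8 at the transition state of the methylthio member. The two members are about the same in the charge on C2 and the charge on C9, all at the transition state.

Where does the step end? For the computed end points, the reaction energy in electronic energy between the separate, relaxed molecules of the two sides at ωB97M-V/def2-TZVP//B3LYP-D3(BJ)/def2-SVP in the gas phase for the methylthio member, 1.7 kcal/mol, is higher than that for the methoxy member, -5.1 kcal/mol.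

And with the energies taken from the optimised structures themselves? With those energies, the barrier in electronic energy above the separated molecules at B3LYP-D3(BJ)/def2-SVP in the gas phase for the methoxy member, 12.2 kcal/mol, is lower than that for the methylthio member, 18.1 kcal/mol.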